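`[N-:9]=[N+:3]=[O:5].CC[C:2]#[C:6]C(=O)OC`

Two bonds have to be made, O5-C2 and N9-C6, and none is drawn as broken, in `[N-:9]=[N+:3]=[O:5].CC[C:2]#[C:6]C(=O)OC>>CC[c:2]1[o:5][n:3][n:9][c:6]1C(=O)OC`. As drawn, from left to right, this step is a 1,3-dipolar cycloaddition of nitrous oxide to an alkyne. Nitrous oxide is a chain of three atoms: terminal N9 carries the formal negative charge, central N3 the formal positive charge, and O5 stands at the other end, with a double bond from N3 to each terminal atom. The alkyne is a methyl ester in which C2 and C6 share the triple bond. C2 bears an ethyl group, and C6 bears the ester group through its carbonyl carbon; neither alkyne carbon carries hydrogen. The new bonds link the ends of the chain to the alkyne carbons: O5 bonds to the ethyl-bearing C2, and N9 bonds to the ester-bearing C6. The product is one molecule with a five-membered ring in the order C2, O5, N3, N9, C6, holding one oxygen and two adjacent nitrogens. Its drawing has no formal charges. C2-C6, a triple bond in the alkyne, is a ring bond in the product. C2 has three neighbours there: O5, C6 and the methylene carbon of the ethyl group. C6 has N9, C2 and the carbonyl carbon. Electronic energies in the gas phase are used throughout; by reaction energy is meant the difference between the separate, relaxed molecules of the two sides; both levels are run on one set of geometries, from B3LYP-D3(BJ)/def2-SVP. For this step the calculation gives a reaction energy of -46.5 kcal/mol at M06-2X/def2-TZVP and of -50.2 kcal/mol at ωB97M-V/def2-TZVP: a shift of -3.7 kcal/mol. For this class (56 counted steps), the median shift is -3.4 kcal/mol and eight of ten fall between -3.9 kcal/mol and -3.1 kcal/mol; among those counted, this step lies inside that span. For a further step of this class, the class's rule gives that step's reaction energy at ωB97M-V/def2-TZVP as the one at M06-2X/def2-TZVP less 3.4 kcal/mol, with a margin of 0.5 kcal/mol, as far as that span reaches from the median; it is the shift's spread that the margin measures: how near either level comes to the true value is another matter. This step by the rule: -46.5 kcal/mol less 3.4 kcal/mol comes to -49.9 kcal/mol, where ωB97M-V/def2-TZVP gives -50.2 kcal/mol, a gap of 0.3 kcal/mol, inside the margin.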